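Which bonds change in `COC(=O)[C:3]1=[C:1](c2ccc(Cl)cc2)[C@@H:2]2O[C@H:8]1[CH:6]=[CH:4]2>>COC(=O)[c:3]1[c:1](-c2ccc(Cl)cc2)[cH:2]o[cH:8]1.[CH:4]#[CH:6]`, and how high is its barrier?

As drawn, from left to right, this step is a retro-Diels-Alder loss of an alkyne from a 7-oxanorbornadiene to a furan.

The methyl ester group sits on C3 and the para-chlorophenyl group sits on C1, and the double bond C1-C3 joins these two substituted carbons. Next to them stand C2, bonded to C1, and C8, bonded to C3; each of these two carbons bears one hydrogen and the bridging oxygen. C4 and C6 bear one hydrogen each and no other group, and they share the second double bond of the reactant, C6-C4. C4 is bonded to C2, and C6 is bonded to C8.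

The reactant `COC(=O)[C:3]1=[C:1](c2ccc(Cl)cc2)[C@H:2]2[CH:4]=[CH:6][C@@H:8]1O2` is a bicycle. The carbons C1, C2, C4, C6, C8 and C3 make a six-membered ring, and the oxygen spans C2 and C8. That oxygen lies in two five-membered rings, one through C1 and C3, the other through C4 and C6.

Two bonds break, C2-C4 and C8-C6, and these are the only two bonds between the pair C4 and C6 and the rest of the molecule. That pair becomes the alkyne `[CH:4]#[CH:6]`: C6-C4 rises to a triple bond, and each of its carbons keeps its one hydrogen. The furan `COC(=O)[c:3]1[cH:8]o[cH:2][c:1]1-c1ccc(Cl)cc1` is the five-membered ring through C1 and C3 with its bonds rearranged: C2-C1 rises to a double bond, C3-C8 rises to a double bond and C1-C3 drops to a single bond, while C2 and C8 now bear only their hydrogen and the oxygen, and C1 and C3 keep the aryl and ester groups.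

In this class one molecule passes through the saddle point; level, geometries and harmonic frequencies: B3LYP-D3(BJ)/def2-SVP; an ideal gas, 298.15 K, 1 atm; barriers count from the reactant at its lowest located minimum.

A Gibbs free energy of activation adds to the electronic barrier the changes in zero-point energy, thermal enthalpy and, times minus the temperature, entropy.

A correction of -4.8 kcal/mol leads from 40.3 kcal/mol in electronic energy to 35.5 kcal/mol in free energy.

By itself the entropy term is -1.9 kcal/mol: on one molecule's way to the saddle point, translation and nearly all rotation stay as they were.

Four in five of 196 counted reactions of the class show a correction from -4.4 kcal/mol to -3.0 kcal/mol, median -3.8 kcal/mol; here it lies under that range.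

Among these reactions a correction of -3.8 kcal/mol brought the electronic barrier to the one in free energy, within a margin of 0.8 kcal/mol, in at least four cases in five.

What the median correction gives here, 36.5 kcal/mol, misses the computed 35.5 kcal/mol by 1.0 kcal/mol: outside the margin.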